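In `CC(C)/[CH:5]=[CH:4]/COC/[CH:2]=[CH:9]/[CH:1]=[CH2:6]` a terminal diene runs from C2 through C9 and C1 to the methylene end C6. The alkene C5=C4 bears an isopropyl group on C5. A chain of two methylene groups around an ether oxygen joins C4 to C2.

What has to change? C6-C5 forms and C2-C4 forms. C6-C1, C9-C2 and C5-C4 each drop to a single bond, and C1-C9 rises to a double bond. The result is `CC(C)[C@@H:5]1[CH2:6][CH:1]=[CH:9][C@@H:2]2COC[C@H:4]21`, a cyclohexene fused to an oxygen-containing five-membered ring, reached here through the trans transition state.

How high would one put the climb from the structures alone? The forecaster reasoned that neither partner carries a group that would push electrons and ease the addition. It reasoned that the tether would keep the reacting ends close, but that the small ring closing alongside should be hard to accommodate in the trans arrangement. The isopropyl group was expected to add to the cost at the bond to C5. The forecaster concluded that the barrier should lie somewhat above that of a plain addition of this type.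

And the energy released? The forecaster expected the trade of pi bonds for sigma bonds to pay well, and it thought that the trans-fused bicycle and the lost conjugation would take some of this back.

For the energies a convention is needed: barriers are counted from the reactant at its lowest located minimum; unless something else is named they are given in electronic energy, in the gas phase, at ωB97M-V/def2-TZVP//B3LYP-D3(BJ)/def2-SVP. The saddle point then has a barrier in electronic energy above the reactant at its lowest located minimum at ωB97M-V/def2-TZVP//B3LYP-D3(BJ)/def2-SVP in the gas phase that comes to 29.8 kcal/mol. On this height, the blind forecast of 28.0 kcal/mol for the barrier in electronic energy above the reactant at its lowest located minimum at ωB97M-V/def2-TZVP//B3LYP-D3(BJ)/def2-SVP in the gas phase came out 1.8 kcal/mol too low, which counts as a hit. The blind forecast of -33.0 kcal/mol for the reaction energy in electronic energy between the separate, relaxed molecules of the two sides at ωB97M-V/def2-TZVP//B3LYP-D3(BJ)/def2-SVP in the gas phase came out 1.7 kcal/mol too high, which counts as a hit.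

What do the other kinds of energy do to the number? Going from electronic energy to electronic energy with zero-point energy at B3LYP-D3(BJ)/def2-SVP in the gas phase raises the barrier, counted from the reactant at its lowest located minimum, by 1.1 kcal/mol. Next, going from electronic energy to enthalpy at B3LYP-D3(BJ)/def2-SVP in the gas phase moves the barrier, counted from the reactant at its lowest located minimum, by 0.3 kcal/mol, which counts as about the same. With the harmonic free energy, going from electronic energy to free energy (harmonic, 1 atm) at B3LYP-D3(BJ)/def2-SVP in the gas phase raises the barrier, counted from the reactant at its lowest located minimum, by 4.6 kcal/mol. Treating the low modes separately leaves a barrier in free energy (low modes after Grimme, 1 atm) above the reactant at its lowest located minimum at ωB97M-V/def2-TZVP//B3LYP-D3(BJ)/def2-SVP in the gas phase that comes to 33.2 kcal/mol.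

The standard state of a free energy for a dissolved species is a fixed reference concentration in place of the reference pressure of a gas. At that reference the calculation has a barrier in free energy (low modes after Grimme, 1 M) above the reactant at its lowest located minimum at ωB97M-V/def2-TZVP//B3LYP-D3(BJ)/def2-SVP in the gas phase that comes to 33.2 kcal/mol.

What do other levels make of the same geometries? Keeping the structures of the saddle point and of the minima on both sides as B3LYP-D3(BJ)/def2-SVP gave them, the barrier in electronic energy above the reactant at its lowest located minimum in the gas phase is 25.2 kcal/mol at B3LYP-D3(BJ)/def2-SVP, 33.4 kcal/mol at B3LYP/6-31G(d), 29.6 kcal/mol at M06-2X/def2-TZVP, 24.8 kcal/mol at PBE0-D3(BJ)/def2-TZVP and 29.8 kcal/mol at ωB97M-V/def2-TZVP.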